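What happens when this amine meets chloromethane, and how high is the barrier: `S=C=N[C@H]1C[C@@H]([N:7]2CCc3ccc(-c4ccc(OC)c(c4)F)cc3C2)C1.[CH3:1][Cl:2]>>COc1ccc(-c2ccc3c(c2)C[N@@+:7]([C@H]2C[C@@H](N=C=S)C2)([CH3:1])CC3)cc1F.[Cl-:2]`?

Look at N7 in the substrate. It carries three carbons and no hydrogen. Two of those carbons are methylene groups of a saturated ring, and that ring is fused to a benzene ring. The third is a carbon of a cyclobutane. Elsewhere on the cyclobutane sits an isothiocyanate group, and the benzene ring bears another aryl ring with a fluorine and a methoxy group. The other reacting carbon, C1, carries three hydrogens and Cl2.

As drawn, the step is a halide displacement at carbon by a tertiary amine.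

Compare the two sides of the arrow: N7-C1 forms and C1-Cl2 breaks. N7 bears a formal positive charge in the product, and Cl2 appears as chloride. That leaves three questions. How long are these two bonds at the saddle point, how far has each changed there, and what does the step cost?

Take the lengths. The chloromethane has a C1-Cl2 separation of 1.79 Å at the reactant end of the path. The optimised saddle point has 1.91 Å for N7-C1 and 2.35 Å for C1-Cl2 at the transition state. On the other side of the arrow stands N7-C1 measuring 1.50 Å at the path's end.

Now for how far each bond has changed. GFN2-xTB supplied the Wiberg bond orders and the charges. The calculation assigns N7-C1 with a bond order of 0.43 at the saddle and C1-Cl2 with a bond order of 0.48.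

Which partner supplies the electrons? The substrate has given up charge at the transition state, and the chloromethane has taken up charge at the saddle point.

What remains is the height of the barrier. A neural network potential named OrbMol v2 supplied geometries and energies. For the energy, gas-phase free energy (298 K and 1 atm, low modes after Grimme) is meant, counted from the complex of both partners, if nothing else is said. The calculation gives this step a barrier of 35.8 kcal/mol. A single starting conformer lies behind the barrier. The potential aims to copy ωB97M-V/def2-TZVPD.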